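The groups on and next to the reacting atoms can be read straight off the drawing: `CS[C:5](=[S:7])[O:1][CH2:9][CH2:4]c1cccc(F)c1>>CS[C:5]([SH:7])=[O:1].Fc1cccc([CH:4]=[CH2:9])c1`. As drawn, from left to right, this step is a Chugaev elimination.

The reactant, `CS[C:5](=[S:7])[O:1][CH2:9][CH2:4]c1cccc(F)c1`, is a xanthate ester. Its central carbon, C5, carries a methylthio group, a double bond to the sulfur S7 and a single bond to the oxygen O1. O1 is joined to the methylene carbon C9, which has two hydrogens and no other group. C9 is joined to a second methylene carbon, C4, which carries the aryl ring and two hydrogens, one of them named H4. C4 is therefore a benzylic carbon. The fluorine stands on the aryl ring, meta to the ring carbon that carries C4, and it is bonded to none of the named atoms. The methylthio group on C5 has the same bonds on both sides of the arrow, and so does the aryl ring. No atom in the drawing has a formal charge.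

Read along the reactant, the atoms that matter run S7, C5, O1, C9, C4, H4. At the saddle point these reacting atoms form a ring of six atoms. H4-S7 forms. H4-C4 breaks, and C9-O1 breaks as well, which leaves two separate molecules. C4-C9 rises to a double bond, O1-C5 rises to a double bond, and C5-S7 drops to a single bond.

The products are `C=Cc1cccc(F)c1`, a styrene with the fluorine meta to its new vinyl group, and `CS[C:5](=[O:1])[SH:7]`, in which C5 now carries a carbonyl oxygen and a thiol group beside its methylthio group.

In this class one molecule passes through the saddle point; level, geometries and harmonic frequencies: B3LYP-D3(BJ)/def2-SVP; an ideal gas, 298.15 K, 1 atm; barriers count from the reactant at its lowest located minimum. Added here are the changes in zero-point energy and thermal enthalpy and the entropy term, which is minus the temperature times the change in entropy. In electronic energy 38.5 kcal/mol, in free energy 34.0 kcal/mol: this reaction's correction comes to -4.5 kcal/mol. In the 109 reactions counted for this class the median correction is -4.8 kcal/mol, four in five from -5.9 kcal/mol to -3.2 kcal/mol; here it lies inside that range. For a further reaction of the class: its electronic barrier less 4.8 kcal/mol, margin 1.6 kcal/mol: enough in at least four of five counted reactions. Here: 38.5 kcal/mol less 4.8 kcal/mol leaves 33.7 kcal/mol, against 34.0 kcal/mol computed: 0.3 kcal/mol apart, inside the margin.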